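Looking at `C[CH:3]=[N+:9]=[N-:1].C[C:6]#[C:7]c1cccnc1>>C[C@@H:3]1[N:9]=[N:1][C:7](c2cccnc2)=[C:6]1C`, the forecaster pictured a diazo compound lending three atoms and an alkyne lending two. The step drawn here, read from left to right, is a 1,3-dipolar cycloaddition of a diazo compound to an alkyne. Partner A is `C[CH:3]=[N+:9]=[N-:1]`, which bears N1, C3 and N9, and partner B is `C[C:6]#[C:7]c1cccnc1`, which bears C6 and C7. In partner A the diazo carbon C3 bears a methyl group and a hydrogen, and N9 links it to the terminal nitrogen N1. In partner B the triple bond between C6 and C7 carries a methyl group on C6 and a pyridyl ring on C7. The two new bonds are C3-C6 and N1-C7, and they close a five-membered ring of C3, N9, N1, C7 and C6. In the drawing C3-N9 drops to a single bond, and C6-C7 passes from triple to double. The ring keeps each substituent on its original atom, and C3 becomes a stereocentre.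

The forecaster reasoned that C3 would carry the nucleophilic character of the dipole. It thought the methyl group on C3 would strengthen that character. The forecaster argued that negative charge building up at C7 could spread into the pyridyl ring. It concluded that C3 should attack C6 while N1 would reach C7 with a delay. The forecaster expected C3-C6 to be appreciably shorter than N1-C7 at the transition state. The forecaster reasoned that the linear alkyne would have to bend and that the dipole would have to distort. It expected some further cost from the two substituents on the alkyne. The forecaster thought the conjugating aryl group and the electron-releasing methyl group would repay part of that cost. It judged that the strongly exothermic reaction would reach its transition state with both forming bonds still long. The forecaster inferred that this transition state should be early.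

The calculation starts from the separated molecules and their frontier orbitals. It places the HOMO of partner A at -5.7 eV at B3LYP-D3(BJ)/def2-SVP and the HOMO of partner B at -6.5 eV at B3LYP-D3(BJ)/def2-SVP. The gap from the HOMO of partner B to the LUMO of partner A at B3LYP-D3(BJ)/def2-SVP, 5.3 eV, is larger than the gap from the HOMO of partner A to the LUMO of partner B at B3LYP-D3(BJ)/def2-SVP, 4.5 eV.

The energies of the step come next. Unless something else is named, barriers are counted from the separated molecules and given in electronic energy, in the gas phase, at ωB97M-V/def2-TZVP//B3LYP-D3(BJ)/def2-SVP. The overall step comes with a -57.8 kcal/mol reaction energy between the separate, relaxed molecules of the two sides, in electronic energy at ωB97M-V/def2-TZVP//B3LYP-D3(BJ)/def2-SVP in the gas phase. The climb to the saddle point amounts to a barrier of 16.5 kcal/mol above the separated molecules, in electronic energy at ωB97M-V/def2-TZVP//B3LYP-D3(BJ)/def2-SVP in the gas phase. The blind forecast of 17.0 kcal/mol for the barrier in electronic energy above the separated molecules at ωB97M-V/def2-TZVP//B3LYP-D3(BJ)/def2-SVP in the gas phase lies 0.5 kcal/mol over the calculated value and counts as a hit.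

The saddle point itself carries a single imaginary frequency of 432i cm-1, and the path runs in one stage. C3-C6 makes up 70% of the stretching of the two forming bonds in the imaginary mode, and N1-C7 makes up 30% of the stretching of the two forming bonds in the imaginary mode.

Its geometry answers the question of the two contacts. The optimised structure has C3-C6 measuring 2.23 Å at the transition state. The forecast of 2.20 Å for C3-C6 is 0.03 Å shorter than the calculated value and counts as a hit. On the nitrogen side stands N1-C7 measuring 2.42 Å. The forecast of 2.52 Å for N1-C7 is 0.10 Å longer than the calculated value and counts as a hit. The path ends with C3-C6 measuring 1.50 Å at the product end of the path and N1-C7 measuring 1.44 Å.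

Electronic structure gives a second view of the same point. The charges are IAO charges and the bond orders are of Wiberg's kind, in the IAO basis, at B3LYP-D3(BJ)/def2-SVP. The forming bonds show a C3-C6 bond order of 0.31 at the transition state and an N1-C7 bond order of 0.20. The bonds inherited from the reactants stand at a C3-N9 bond order of 1.29, a C6-C7 bond order of 2.45 and an N9-N1 bond order of 2.31. Between the partners, partner A has given up 0.13 e of charge at the transition state, and partner B has taken up 0.13 e of charge at the transition state.

Progress along the path is the remaining question. C3-C6 has made 31% of its change in bond order at the transition state, and N1-C7 has made 19% of its change in bond order. As for the sequence, along the path N1-C7 lags behind C3-C6. The two forming bonds have made 25% of their change in bond order on average at the transition state. Now the place of the saddle point on the path. The blind forecast that the transition state would be early holds: this is an early transition state.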